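Read the structures as drawn: `C[C:9]1=[CH:4][C:5](=O)[C@:2]1(C)c1ccoc1>>C/[C:9]([CH:4]=[C:5]=O)=[C:2](\C)c1ccoc1`. The left side holds a ring of four carbon atoms. C2 carries a methyl group and a furan ring, and it is a stereocentre, its four neighbours being that methyl group, that furan ring, C5 and C9. C5 carries the carbonyl oxygen and is bonded to C4, which carries one hydrogen. C9 carries the other methyl group, has a double bond to C4 and a single bond to C2, and this closes the ring. On the right side that ring is gone. C5 stands in a ketene unit, doubly bonded to both C4 and the oxygen. C2 has three neighbours there: its methyl group, the furan ring and C9.

The step drawn here, read from left to right, is an electrocyclic ring opening of a cyclobutenone to a vinylketene.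

Four bonds change. C5-C2 breaks. C5-C4 rises to a double bond. C9-C2 rises to a double bond. C4-C9 drops to a single bond. The bonds to the methyl groups and to the furan ring stay as drawn on both sides, and the carbonyl oxygen stays on C5.

How high does the path climb to its transition state, and where along the path does that transition state lie? Does the path pass through an intermediate on the way from the ring to the chain, or run from end to end in a single sweep? Unless something else is named, an energy here is an electronic energy at B3LYP-D3(BJ)/def2-SVP in the gas phase, and a barrier is counted from the minimum at the reactant end of the path. Bond orders are Wiberg bond orders in the IAO basis and charges are IAO charges.

Along the path, the things to look at in the ring are the distance between C5 and C2 and the order of the bond joining them. At 27% of the stretch of the path in which the bonds change the electronic energy at B3LYP-D3(BJ)/def2-SVP in the gas phase is 20.0 kcal/mol above the minimum at the reactant end of the path, with C5-C2 at 1.85 Å (bond order 0.69).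

Where along the path does C5-C2 reach its midpoint, and where does the top of the climb stand? C5-C2 is half changed at 49% of the stretch of the path in which the bonds change. The transition state comes at 57% of that stretch, and judged by how far the bond changes have come, the transition state is late.

Next comes the height of that transition state. The climb to it comes out as a barrier of 27.3 kcal/mol in electronic energy above the minimum at the reactant end of the path at B3LYP-D3(BJ)/def2-SVP in the gas phase. Beside it stands a barrier of 31.2 kcal/mol in electronic energy above the minimum at the reactant end of the path at ωB97M-V/def2-TZVP//B3LYP-D3(BJ)/def2-SVP in the gas phase.

Is there a resting place anywhere between the ring and the chain? The path runs in one stage.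

Beyond the transition state, the pair to look at is still C5 and C2, the two carbons that the ring held together. At 97% of the stretch of the path in which the bonds change the electronic energy at B3LYP-D3(BJ)/def2-SVP in the gas phase is 19.6 kcal/mol above the minimum at the reactant end of the path, with C5-C2 at 2.53 Å (bond order 0.10). The point at 97% of that stretch is not the path's end: its energy stands 20.6 kcal/mol above the minimum at the product end of the path. The whole step comes with a reaction energy of -1.0 kcal/mol in electronic energy between the minima at the two ends of the path at B3LYP-D3(BJ)/def2-SVP in the gas phase.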